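Take nothing but the drawing at first, and look at what sits on the reacting atoms in `FC(F)[CH2:7][OH:6].COC[CH:2]=[O:8]>>FC(F)[CH:7]=[O:6].COC[CH2:2][OH:8]`. C7 carries the hydroxyl oxygen O6 and the hydrogen H7, and its neighbour is a carbon bearing two fluorines, the difluoromethyl group. C2 is a carbonyl carbon, double-bonded to O8, and its neighbour is a methylene carbon that leads on to a methoxy group. H6 sits on O6. The drawing asks for two bonds to form, H7-C2 and H6-O8, and for two to break, H7-C7 and O6-H6. C7-O6 rises to a double bond, and C2-O8 drops to a single bond.

As drawn, from left to right, this step is an uncatalysed transfer of two hydrogens from an alcohol to a carbonyl group.

From these structures the forecaster reasoned that the difluoromethyl group beside C7 would make H7 a poor hydride and destabilise the carbonyl forming at C7. It reasoned that this should make the step uphill. The forecaster expected the missing metal or acid and the destabilised carbonyl at C7 to raise the barrier. It reasoned that a less stable product side should give a late transition state. The stretching of H7-C7 was expected to run ahead of the contraction of H7-C2. The forecaster thought the same group would make H6 more acidic. It expected H6 to shift to O8 largely on the way up, while the passage of H7 would occupy the crest, so the path would run in two stages.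

Now to the calculation. Here the level is B3LYP-D3(BJ)/def2-SVP in the gas phase, energies are told in electronic energy and a barrier is measured from the complex of the two partners, save where something else is named. The charges are IAO charges and the bond orders are of Wiberg's kind, in the IAO basis.

Where does H7 stand between C7 and C2, and H6 between O6 and O8? Once 25% of the stretch of the path in which the bonds change lies behind, the electronic energy at B3LYP-D3(BJ)/def2-SVP in the gas phase has come to 16.9 kcal/mol above the complex of the two partners; H7-C2 measures 1.66 Å (bond order 0.11), H6-O8 measures 1.48 Å (0.16), H7-C7 measures 1.12 Å (0.81), O6-H6 measures 0.99 Å (0.70).

Where does the transition state lie? 45% of the stretch of the path in which the bonds change lies before the transition state. And judged by the bonds themselves? The blind forecast that the transition state would be late does not hold: judged by how far the bond changes have come at the transition state, 52% on average (under 40% early, over 60% late), the transition state is central; the per cent of the stretch says where it lies on the way, which is another measure. Is H7 shared evenly between C7 and C2? H7-C7 and H7-C2 are about equally far along at the transition state. And H6, between O6 and O8? H6-O8 and O6-H6 are about equally far along at the transition state.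

Do H6-O8 and H7-C2 change as a pair? Along the path H6-O8 and H7-C2 change together. The blind forecast that the path would run in two stages does not hold: the path runs in one stage. And H7, between C7 and C2? The forecast that H7-C7 would change before H7-C2 along the path stays open: the calculation does not settle it.

How high is the crest? The calculation gives a 36.0 kcal/mol barrier at ωB97M-V/def2-TZVP//B3LYP-D3(BJ)/def2-SVP in the gas phase, in electronic energy, above the complex of the two partners. On the path itself stands a 30.4 kcal/mol barrier at B3LYP-D3(BJ)/def2-SVP in the gas phase, in electronic energy, above the complex of the two partners. The blind forecast of 36.0 kcal/mol for the barrier in electronic energy above the complex of the two partners at B3LYP-D3(BJ)/def2-SVP in the gas phase proved 5.6 kcal/mol too high.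

What remains of H7-C7 and O6-H6 further on? Once 77% of the stretch of the path in which the bonds change lies behind, the electronic energy at B3LYP-D3(BJ)/def2-SVP in the gas phase has come to 19.5 kcal/mol above the complex of the two partners; H7-C2 measures 1.12 Å (bond order 0.83), H6-O8 measures 0.98 Å (0.76), H7-C7 measures 1.72 Å (0.10), O6-H6 measures 1.62 Å (0.11). From the point at 77% of that stretch the energy has 15.6 kcal/mol yet to fall to the minimum at the product end of the path. Last comes a reaction energy of 3.9 kcal/mol at B3LYP-D3(BJ)/def2-SVP in the gas phase, in electronic energy, between the minima at the two ends of the path.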